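The forecaster in this case could see the structures, the bonds that change, the level of theory, the medium and what was asked, and it could see no number of the calculation: no energy, no length, no bond order and no charge. Two molecules enter the step. Partner A is `O=[C:1]=[CH:3]Cl`, which bears C1 and C3, and partner B is `[O:8]=[CH:4]CC(F)F`, which bears C4 and O8. The chlorine stands on C3, and the difluoroethyl group stands on C4. The product, `O=[C:1]1[O:8][C@@H:4](CC(F)F)[C@@H:3]1Cl`, holds a four-membered ring. Two bonds form, C3-C4 and C1-O8. C3-C1 drops to a single bond, and C4-O8 drops to a single bond.

From these structures the forecaster reasoned that O8 would attack C1 as the electrophilic centre, and that C3 would bond to C4. It expected C1-O8 to form first and to be well along at the transition state, with C3-C4 still long and only beginning to form. The forecaster guessed a length for each of the two forming bonds from this picture. The forecaster reasoned that the chlorine on C3 would lower the barrier, and that the difluoroethyl group on C4 would raise it by making O8 a poorer nucleophile. The forecaster inferred a figure for the barrier above a weakly bound complex of the partners from these two effects and from the lack of a catalyst. The forecaster reasoned that one bond would be fairly advanced and the other barely formed, with the ring still open, and it concluded that the transition state would be central overall.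

In the calculation, the path runs in one stage. The optimised saddle point has C3-C4 at 2.34 Å at the transition state. The forecast of 2.30 Å for C3-C4 came out 0.04 Å too short, which counts as a hit. The second forming bond appears in the same structure as C1-O8 at 1.78 Å. The forecast of 1.75 Å for C1-O8 came out 0.03 Å too short, which counts as a hit. The finished ring then has C3-C4 at 1.54 Å at the product end of the path and C1-O8 at 1.37 Å.

Distances give only part of the account of how far each bond has travelled, and the rest comes from bond orders; here bond orders are Wiberg bond orders in the IAO basis and charges are IAO charges, at B3LYP-D3(BJ)/def2-SVP. For the two forming bonds, the bond order of C1-O8 at the transition state, 0.43, is larger than that of C3-C4, 0.28. The two bonds inherited from the partners stand at a bond order of 1.36 for C3-C1 at the transition state and a bond order of 1.44 for C4-O8. Reckoned as a share of the whole change, C3-C4 has made 28% of its change in bond order, and C1-O8 has made 42% of its change in bond order. The two forming bonds have made 35% of their change in bond order on average. Turning to the look of the saddle point as a whole, the blind forecast that the transition state would be central does not hold: this is an early transition state.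

The electron count between the two molecules comes next. Across the gap between them, partner A has taken up 0.03 e of charge at the transition state, and partner B has given up 0.03 e of charge at the transition state. At the carbon atoms of the forming ring, the computed values set a charge of -0.38 e on C3 at the reactant end of the path beside a charge of -0.34 e on C3 at the transition state. The aldehyde carbon has a charge of 0.27 e on C4 at the reactant end of the path beside a charge of 0.22 e on C4 at the transition state.

The energies remain, and what follows is electronic energy at PBE0-D3(BJ)/def2-TZVP on geometries from B3LYP-D3(BJ)/def2-SVP in the gas phase wherever nothing else is named, with each barrier counted from the complex of the two partners. Reaching the geometry of the saddle point has a price for each molecule, and the electronic distortion energy of partner A at B3LYP-D3(BJ)/def2-SVP in the gas phase, 18.0 kcal/mol, is larger than that of partner B, 5.2 kcal/mol. Set against that price, the calculation has an electronic interaction energy of -12.0 kcal/mol between the two distorted partners at the transition state at B3LYP-D3(BJ)/def2-SVP in the gas phase. Over the whole path the step shows a reaction energy of -37.2 kcal/mol in electronic energy between the minima at the two ends of the path at PBE0-D3(BJ)/def2-TZVP//B3LYP-D3(BJ)/def2-SVP in the gas phase. One measure of the climb is a barrier in electronic energy above the separated molecules at B3LYP-D3(BJ)/def2-SVP in the gas phase that comes to 11.3 kcal/mol. The second measure of the climb is a barrier in electronic energy above the complex of the two partners at PBE0-D3(BJ)/def2-TZVP//B3LYP-D3(BJ)/def2-SVP in the gas phase that comes to 16.0 kcal/mol. The blind forecast of 26.0 kcal/mol for the barrier in electronic energy above the complex of the two partners at PBE0-D3(BJ)/def2-TZVP//B3LYP-D3(BJ)/def2-SVP in the gas phase came out 10.0 kcal/mol too high.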